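`CCO[C:7]1=[CH:3][C@@H:4](c2ccccc2)[S:6](=O)(=O)[CH2:5]1>>CCO[C:7](/[CH:3]=[CH:4]/c1ccccc1)=[CH2:5].O=[S:6]=O`

`CO[C:7]1=[CH:3][C@H:4](c2ccccc2)[S:6](=O)(=O)[CH2:5]1>>CO[C:7](/[CH:3]=[CH:4]/c1ccccc1)=[CH2:5].O=[S:6]=O`

Read from left to right, both reactions drawn here are of one class: each is a cheletropic loss of sulfur dioxide from a 3-sulfolene to a diene.

The change between the two structures sits on C7: the ethoxy member carries an ethoxy group there, the methoxy member a methoxy group. Both have the same ring atoms and the same phenyl group. Each reactant is a five-membered ring of four carbons and one sulfur. Going round the ring of either member, C7 is double-bonded to C3, and C3 is joined to C4. C4 bears the phenyl group and is joined to S6. S6 carries two oxygens and is joined to the methylene carbon C5, which closes the ring back on to C7.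

Two bonds break, the same two in both members: C4-S6 and C5-S6. No bond forms between atoms that were apart. In the carbon chain left by the sulfur, C4-C3 rises to a double bond, C7-C5 rises to a double bond, and C3-C7 drops to a single bond.

The changed group is attached to C7 through its oxygen, and that oxygen stays on C7. C7 has no bond that breaks, but it stands next to C5, one of the two carbons that part from sulfur. The ethyl or methyl end lies beyond the oxygen.

The products are sulfur dioxide and an open-chain diene. The diene has a methylene end at C5, the ethoxy or methoxy group on C7, and the phenyl group on C4, drawn trans across C4-C3.

The two barriers have one kind of zero: the reactant at its lowest located minimum; all barriers here are electronic energies from one level, B3LYP-D3(BJ)/def2-SVP; at 1.0 kcal/mol or less a gap counts as too close to call; the energies in both media rest on the geometries optimised in the gas phase.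

In the gas phase, the ethoxy member has a barrier of 15.3 kcal/mol and the methoxy member one of 17.0 kcal/mol; between the two lies a gap of 1.7 kcal/mol, the ethoxy member being the lower.

The ethoxy member comes to a barrier of 14.8 kcal/mol in a conductor-like polarizable continuum model of acetonitrile, the methoxy member to one of 16.2 kcal/mol: the ethoxy member has the lower one, by 1.4 kcal/mol.

The barriers move by -0.5 kcal/mol for the ethoxy member and by -0.8 kcal/mol for the methoxy member between the gas phase and the conductor-like model of acetonitrile; taken as the methoxy member's barrier less the ethoxy member's, the gap is +1.7 kcal/mol in the gas phase and +1.4 kcal/mol in the conductor-like model of acetonitrile, a move of 0.3 kcal/mol.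

Taking the counted pairs of the class together, 397 pairs of 293 reactions, 0.9 kcal/mol is the median size of a barrier's move and 0.7 kcal/mol that of a gap's; eight of ten gaps move by 1.5 kcal/mol or less; where the gap is called in the gas phase, in 225 pairs, the order holds in the conductor-like model of acetonitrile in 173, turns in 1 and is too close to call in 51; the count holds this pair too.

If a further pair of this class is in question, the gap in the conductor-like model of acetonitrile is usually found within 1.5 kcal/mol of the gap in the gas phase; a single barrier moves further, though by less than twice as much: 0.9 kcal/mol in the median against 0.7 kcal/mol; what is counted is how the change of medium carries through a pair, not the error of the continuum model.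

For this pair the gap's move is 0.3 kcal/mol: within the 1.5 kcal/mol of eight in ten; the ethoxy member has the lower barrier in the gas phase and in the conductor-like model of acetonitrile alike: the order holds.

How often such an estimate holds was counted on some computed cases of the class; for further cases it may hold less often.

On the same geometries the more reliable ωB97M-V/def2-TZVP gives gas-phase barriers of 29.5 kcal/mol for the ethoxy member and 29.9 kcal/mol for the methoxy member. By those values the two barriers are too close to rank. In acetonitrile, by the same solvent shifts as above, they become 29.0 kcal/mol for the ethoxy member and 29.1 kcal/mol for the methoxy member, so there the two barriers are too close to rank.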